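Let us look first at what sits on the reacting carbons in `C/[CH:8]=[CH:5]/[CH:1]=[CH2:4].C[C:3]1=[CH:7]CCC1=O>>C[C@H:8]1[CH:5]=[CH:1][CH2:4][C@@:3]2(C)C(=O)CC[C@@H:7]12`. The open-chain partner has a methyl group on its end carbon C8, while its other end, C4, is a bare methylene. C1 and C5 are its inner carbons. The partner with the five-membered ring carries a methyl group on C3, and C3 stands next to the ketone carbon. C7 carries one hydrogen. The step drawn here, read from left to right, is a Diels-Alder reaction. On the board, C4-C3 forms, C8-C7 forms, C4-C1 drops to a single bond, C5-C8 drops to a single bond, C3-C7 drops to a single bond, and C1-C5 rises to a double bond.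

How high should the climb be? The forecaster reasoned that the ketone should help by lowering the acceptor orbital. It reasoned that the methyl group on C3 should blunt this help and make the bond at C3 costly to form. The forecaster expected further cost from the methyl group on C8 and from the diene having to adopt the cisoid form. The forecaster expected a climb above that of a simple diene meeting a simple enone. The forecaster reasoned that trading double bonds for new single bonds should be strongly exothermic. It judged that the new quaternary carbon at C3 and the neighbouring methyl groups would cost too little to offset that gain.

The level is ωB97M-V/def2-TZVP//B3LYP-D3(BJ)/def2-SVP in the gas phase, the energies are given in electronic energy and a barrier is counted from the separated molecules, unless something else is named. We start from bare electronic energy, which gives a barrier of 21.8 kcal/mol above the separated molecules, in electronic energy at ωB97M-V/def2-TZVP//B3LYP-D3(BJ)/def2-SVP in the gas phase. The blind forecast of 23.0 kcal/mol for the barrier in electronic energy above the separated molecules at ωB97M-V/def2-TZVP//B3LYP-D3(BJ)/def2-SVP in the gas phase was 1.2 kcal/mol too high, which counts as a hit.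

Now we walk through the kinds of energy. With zero-point energy we reach a barrier of 23.9 kcal/mol above the separated molecules, in electronic energy with zero-point energy at ωB97M-V/def2-TZVP//B3LYP-D3(BJ)/def2-SVP in the gas phase. Enthalpy gives a barrier of 22.8 kcal/mol above the separated molecules, in enthalpy at ωB97M-V/def2-TZVP//B3LYP-D3(BJ)/def2-SVP in the gas phase. In free energy we come to a barrier of 38.0 kcal/mol above the separated molecules, in free energy (harmonic, 1 atm) at ωB97M-V/def2-TZVP//B3LYP-D3(BJ)/def2-SVP in the gas phase. The treatment of low modes after Grimme gives each vibration an entropy between that of a harmonic oscillator and that of a free rotor, closer to the rotor the softer the vibration, and it leaves zero-point energy and enthalpy harmonic. With that treatment we have a barrier of 38.1 kcal/mol above the separated molecules, in free energy (low modes after Grimme, 1 atm) at ωB97M-V/def2-TZVP//B3LYP-D3(BJ)/def2-SVP in the gas phase. The standard state is our final choice, and for it we write down a barrier of 36.1 kcal/mol above the separated molecules, in free energy (harmonic, 1 M) at ωB97M-V/def2-TZVP//B3LYP-D3(BJ)/def2-SVP in the gas phase. Beside that we put a barrier of 36.2 kcal/mol above the separated molecules, in free energy (low modes after Grimme, 1 M) at ωB97M-V/def2-TZVP//B3LYP-D3(BJ)/def2-SVP in the gas phase.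

Turning to the level of theory, keeping the structures of the saddle point and of the minima on both sides as B3LYP-D3(BJ)/def2-SVP gave them, the barrier in electronic energy above the separated molecules in the gas phase is 15.5 kcal/mol at B3LYP-D3(BJ)/def2-SVP, 15.5 kcal/mol at B3LYP-D3(BJ)/6-31G(d), 18.6 kcal/mol at M06-2X/6-311+G(d,p), 18.9 kcal/mol at ωB97X-D/def2-SVP and 21.8 kcal/mol at ωB97M-V/def2-TZVP. Three comparisons belong on the board. From B3LYP-D3(BJ)/def2-SVP to B3LYP-D3(BJ)/6-31G(d)//B3LYP-D3(BJ)/def2-SVP the barrier, counted from the separated molecules, moves by 0.0 kcal/mol: the two values count as about the same; both barriers are in electronic energy in the gas phase. With B3LYP-D3(BJ)/def2-SVP as the reference, M06-2X/6-311+G(d,p)//B3LYP-D3(BJ)/def2-SVP gives a barrier, counted from the separated molecules, that is 3.1 kcal/mol higher, in electronic energy in the gas phase. With B3LYP-D3(BJ)/def2-SVP as the reference, ωB97X-D/def2-SVP//B3LYP-D3(BJ)/def2-SVP gives a barrier, counted from the separated molecules, that is 3.4 kcal/mol higher, in electronic energy in the gas phase.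

Where does the step lead? The step has a reaction energy of -31.9 kcal/mol between the minima at the two ends of the path, in electronic energy at ωB97M-V/def2-TZVP//B3LYP-D3(BJ)/def2-SVP in the gas phase. The geometry's own method finds a reaction energy of -28.0 kcal/mol between the minima at the two ends of the path, in electronic energy at B3LYP-D3(BJ)/def2-SVP in the gas phase. We also have a reaction energy of -37.8 kcal/mol between the separate, relaxed molecules of the two sides, in electronic energy at ωB97M-V/def2-TZVP//B3LYP-D3(BJ)/def2-SVP in the gas phase. The blind forecast of -40.0 kcal/mol for the reaction energy in electronic energy between the separate, relaxed molecules of the two sides at ωB97M-V/def2-TZVP//B3LYP-D3(BJ)/def2-SVP in the gas phase was 2.2 kcal/mol too low.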